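The forecaster reasoned that the nitro group should polarize the alkene strongly. The step is drawn as `Clc1ccccc1[N:4]=[N+:7]=[N-:2].O=[N+]([O-])[C:6]1=[CH:9]CCC1>>O=[N+]([O-])[C@:6]12CCC[C@H:9]1[N:2]=[N:7][N:4]2c1ccccc1Cl`. As drawn, from left to right, this step is a 1,3-dipolar cycloaddition of an azide to an alkene. Partner A is `[N-:2]=[N+:7]=[N:4]c1ccccc1Cl`, which bears N2, N4 and N7, and partner B is `O=[N+]([O-])[C:6]1=[CH:9]CCC1`, which bears C6 and C9.

As drawn, N4 is the azide nitrogen bonded to the aromatic ring, whose chlorine stands on the ring carbon next to the one that bears N4. N2 is the terminal nitrogen of the azide, and N7 stands between N2 and N4. C6 carries the nitro group, and C9 is its neighbour in the five-membered carbon ring, with one hydrogen on it. Two bonds form, N4-C6 and N2-C9. C6-C9 drops to a single bond, and N4-N7 drops to a single bond as well. In the product, C6 carries no hydrogen: it is bonded to the nitrogen of the nitro group, to N4, to C9 and to a methylene group of the carbon ring.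

The forecaster reasoned, mistakenly, that C6 would be the electron-poor carbon and that C9 would be the nucleophilic terminus, when in fact the nitro group makes C9 the electrophilic end. It reasoned, also mistakenly, that N2 would be the nucleophilic end of the azide and that N4 would be the electrophilic end; in an azide the substituted nitrogen, here N4, is the nucleophilic end and the terminal nitrogen the electrophilic one. The forecaster expected N4-C6 to be the longer of the two forming bonds at the transition state and N2-C9 to be the shorter. For the height of the barrier, the forecaster thought that nitro-bearing alkenes should react readily with azides. The ortho chlorine was thought to lower the nucleophilicity of the azide slightly. The ring-bound, trisubstituted alkene and the new quaternary centre at C6 should raise the barrier somewhat, the forecaster argued. Both forming bonds would still be long at the transition state and the step should be exothermic, so the forecaster concluded that the transition state would be central.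

The calculation now takes up these questions one at a time. Unless the sentence names something else, read every energy as electronic energy at ωB97X-D/def2-TZVP on geometries from B3LYP-D3(BJ)/def2-SVP in the gas phase and every barrier as measured from the complex of the two partners. The path runs in one stage. The calculation first offers a barrier that comes to 6.3 kcal/mol in electronic energy above the separated molecules at B3LYP-D3(BJ)/def2-SVP in the gas phase. It then arrives at a barrier that comes to 23.9 kcal/mol in electronic energy above the complex of the two partners at ωB97X-D/def2-TZVP//B3LYP-D3(BJ)/def2-SVP in the gas phase. The blind forecast of 18.0 kcal/mol for the barrier in electronic energy above the complex of the two partners at ωB97X-D/def2-TZVP//B3LYP-D3(BJ)/def2-SVP in the gas phase turned out 5.9 kcal/mol too low. For the whole step, the computed result is a reaction energy of -22.4 kcal/mol in electronic energy between the minima at the two ends of the path at ωB97X-D/def2-TZVP//B3LYP-D3(BJ)/def2-SVP in the gas phase.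

The shapes of the partners at the saddle point come next. The electronic distortion energy of partner A at B3LYP-D3(BJ)/def2-SVP in the gas phase, 21.9 kcal/mol, is larger than that of partner B, 8.4 kcal/mol. Opposite these costs stands an electronic interaction energy of -24.1 kcal/mol between the two distorted partners at the transition state at B3LYP-D3(BJ)/def2-SVP in the gas phase. Among the frontier orbitals, the gap from the HOMO of partner B to the LUMO of partner A at B3LYP-D3(BJ)/def2-SVP, 6.4 eV, is larger than the gap from the HOMO of partner A to the LUMO of partner B at B3LYP-D3(BJ)/def2-SVP, 4.0 eV.

Then the geometry of the saddle point, beginning at the nitro-bearing carbon. The optimised structure has N4-C6 at 2.18 Å at the transition state. The forecast of 2.45 Å for N4-C6 turned out 0.27 Å too long. At the other end of the azide, the same structure has N2-C9 at 2.01 Å. The forecast of 2.05 Å for N2-C9 turned out 0.04 Å too long, which counts as a hit. The reference for both distances comes from the finished ring, with N4-C6 at 1.44 Å at the product end of the path and N2-C9 at 1.48 Å.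

Distances alone leave open how far the bonding has come, and bond orders speak to that. The bond orders are of Wiberg's kind, in the IAO basis and the charges are IAO charges, at B3LYP-D3(BJ)/def2-SVP. The calculation assigns a bond order of 0.28 for N4-C6 at the transition state and a bond order of 0.43 for N2-C9. The bonds that the partners bring with them stand at a bond order of 1.39 for N4-N7, a bond order of 2.06 for N2-N7 and a bond order of 1.41 for C6-C9. N4-C6 has made 29% of its change in bond order, and N2-C9 has made 43% of its change in bond order. On average the two forming bonds stand at 36% of their change in bond order. As to the position of the saddle point along the path, the blind forecast that the transition state would be central does not hold: this is an early transition state.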